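Start with what is drawn. The aldehyde `C[CH:7]=[O:1]` has a methyl group and a hydrogen on its carbonyl carbon C7, and the carbonyl oxygen is O1. The other molecule, `C=[CH:8][O:3]O`, is a vinyl group whose inner carbon C8 carries O3, and O3 in turn carries a hydroxyl oxygen, making a hydroperoxide on a vinyl carbon. C8 is also part of the carbon-carbon double bond, which is drawn unchanged on both sides of the arrow.

The product is `C=[CH:8][O:1][C@@H:7](C)[O:3]O`. Reading it against the starting materials, the hydroperoxy group has moved from C8 to C7, and the vinyl group now hangs on O1. So C7-O3 forms and O1-C8 forms, while C8-O3 breaks. The carbonyl bond C7-O1 drops to a single bond. C7 ends up with four different neighbours: hydrogen, methyl, O1 and O3.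

All of this is one step in the calculation, and at the saddle point the reacting atoms C7, O1, C8 and O3 form a ring of four atoms. A synthetic chemist has a practical question here. How high is the barrier for such an exchange? And how much does the answer depend on the level at which the energy is evaluated?

A word on conventions comes before any energy: the level is B3LYP-D3(BJ)/def2-SVP in the gas phase and the energies are given in electronic energy, unless something else is named; a barrier is counted from the separated molecules. The saddle point and the minima on both sides were optimised at that level, and every other level is a single point on those same structures.

For the climb from aldehyde and vinyl hydroperoxide to the four-membered saddle point, with the saddle point and the minima on both sides kept as optimised at B3LYP-D3(BJ)/def2-SVP, the barrier in electronic energy above the separated molecules in the gas phase comes to 56.8 kcal/mol at B3LYP-D3(BJ)/def2-SVP, 60.8 kcal/mol at B3LYP/def2-SVP, 60.0 kcal/mol at M06-2X/def2-TZVP and 58.3 kcal/mol at ωB97M-V/def2-TZVP.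

Next come the differences against the level of the geometries, in the same order of levels. For the version without the dispersion term, in electronic energy in the gas phase, the change from B3LYP-D3(BJ)/def2-SVP to B3LYP/def2-SVP//B3LYP-D3(BJ)/def2-SVP raises the barrier, counted from the separated molecules, by 3.9 kcal/mol. For the next level in the row, in electronic energy in the gas phase, the change from B3LYP-D3(BJ)/def2-SVP to M06-2X/def2-TZVP//B3LYP-D3(BJ)/def2-SVP raises the barrier, counted from the separated molecules, by 3.2 kcal/mol. For the remaining level, in electronic energy in the gas phase, the change from B3LYP-D3(BJ)/def2-SVP to ωB97M-V/def2-TZVP//B3LYP-D3(BJ)/def2-SVP raises the barrier, counted from the separated molecules, by 1.4 kcal/mol.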